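`CC(=O)[C:1](C)=[N+:2]=[N-:4].COC(=O)C[C:5]#[C:6]C`

Student: If the group on C5 of the alkyne is (methoxycarbonyl)methyl in one reaction and 3-pyridyl in the other, what does that swap do to the ring closure with the diazo compound?

Tutor: The two reactions differ in that one group and in nothing else. Both start from the same diazo compound, `CC(=O)C(C)=[N+]=[N-]`. Its partner is `CC#CCC(=O)OC` in one reaction and `CC#Cc1cccnc1` in the other. With labels on the reacting atoms, the two reactions are drawn as `CC(=O)[C:1](C)=[N+:2]=[N-:4].COC(=O)C[C:5]#[C:6]C>>COC(=O)C[C:5]1=[C:6](C)[C@@:1](C)(C(C)=O)[N:2]=[N:4]1` and `CC(=O)[C:1](C)=[N+:2]=[N-:4].C[C:6]#[C:5]c1cccnc1>>CC(=O)[C@@:1]1(C)[N:2]=[N:4][C:5](c2cccnc2)=[C:6]1C`.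

Read the drawings atom by atom. Two bonds form: C1-C6 and N4-C5. The product holds a ring of five atoms, C1, N2, N4, C5 and C6, with a double bond joining C5 and C6 and another joining N2 and N4. The varied group stands directly on C5, an atom that gains a bond in this step. C6, the other alkyne carbon, carries a methyl group in both reactions.

That leaves some open questions. How high is the barrier in each member? What happens at C5 itself, and what happens at C6, one atom along?

Take the energies to begin with. Throughout, unless the sentence names something else, read every energy as electronic energy at ωB97M-V/def2-TZVP on geometries from B3LYP-D3(BJ)/def2-SVP in the gas phase and every barrier as measured from the separated molecules. In the calculation, from the (methoxycarbonyl)methyl member to the 3-pyridyl member the barrier in electronic energy above the separated molecules at ωB97M-V/def2-TZVP//B3LYP-D3(BJ)/def2-SVP in the gas phase goes up by 2.4 kcal/mol, from 15.6 kcal/mol to 18.0 kcal/mol.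

Now look at each transition state, one bond at a time. Begin with N4-C5, the new bond that ends on the carbon bearing the varied group. How long is it in each member? Here, N4-C5 at the transition state of the 3-pyridyl member, 2.23 Å, is longer than that bond at the transition state of the (methoxycarbonyl)methyl member, 2.17 Å.

Then turn to C1-C6, the new bond at the other alkyne carbon. The optimised saddle points show C1-C6 at 2.29 Å and N4-C5 at 2.17 Å at the transition state of the (methoxycarbonyl)methyl member, beside C1-C6 at 2.28 Å and N4-C5 at 2.23 Å at the transition state of the 3-pyridyl member.

Next comes the question of how far each bond has changed. Bond orders are Wiberg bond orders in the IAO basis, at B3LYP-D3(BJ)/def2-SVP. On that measure, the two members are about the same in the C1-C6 distance, the mean share of their change in bond order that the two forming bonds have made and the synchronicity, all at the transition state.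

Where on the path do these structures lie? In the calculation, the transition state is early in both members.

And where does the step end? The reaction energy in electronic energy between the separate, relaxed molecules of the two sides at ωB97M-V/def2-TZVP//B3LYP-D3(BJ)/def2-SVP in the gas phase for the 3-pyridyl member, -49.7 kcal/mol, is higher than that for the (methoxycarbonyl)methyl member, -53.2 kcal/mol.

One last pair of barriers remains, to set beside the pair you met above: the barrier in electronic energy above the separated molecules at B3LYP-D3(BJ)/def2-SVP in the gas phase for the 3-pyridyl member, 14.5 kcal/mol, is higher than that for the (methoxycarbonyl)methyl member, 11.0 kcal/mol.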